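Study notes, starting with the groups on and next to the reacting atoms as drawn: `C[N+:7](C)([CH2:8][C:3](C(F)(F)C(F)(F)F)=[CH2:1])[O-:2]>>C[N:7](C)[O:2][CH2:1][C:3](C(F)(F)C(F)(F)F)=[CH2:8]`. As drawn, from left to right, this step is a [2,3]-Meisenheimer rearrangement of an allylic amine oxide.

On the left is a single molecule, an amine oxide with no net charge. N7 carries two methyl groups and a formal plus charge, and O2, bonded to N7, carries a formal minus charge. The third carbon on N7 is the methylene C8, which links N7 to C3. C3 is an alkene carbon bearing the pentafluoroethyl group: the carbon of that group bonded to C3 has two fluorines, and the one beyond it has three. C1 is the unsubstituted methylene end of the C1-C3 double bond. Five labelled atoms form a chain, in the order O2, N7, C8, C3, C1, with O2 and C1 at its two ends.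

On the right is again a single molecule, now a hydroxylamine ether with no formal charges on N7 or O2. The C1-O2 bond is new, and the C8-N7 bond is gone. C3-C8 rises to a double bond, and C1-C3 drops to a single bond. C8 is now the methylene end of the alkene, and C1 is the methylene joining O2 to C3.

The class is one in which one molecule becomes another; a reaction energy here is the product side's energy less the reactant side's, taken between the reactant and the product, each at its lowest located minimum; energies, geometries and harmonic frequencies alike come from B3LYP-D3(BJ)/def2-SVP, gas phase; each species counts as an ideal gas at 1 atm, 298.15 K; what is called the entropy term is minus the temperature times the change of entropy: plus where entropy is lost, minus where it is gained. In electronic energy the reaction energy is -15.0 kcal/mol, in free energy -16.5 kcal/mol: this step's correction comes to -1.5 kcal/mol. The entropy term alone comes to -1.3 kcal/mol: as many molecules leave as entered, and what changes is mostly vibration; the remaining -0.2 kcal/mol of the correction comes from zero-point energy and thermal enthalpy. Over all 17,607 computed steps in which one molecule becomes another, whatever their class, none larger than 26 non-hydrogen atoms, the middle one of the corrections is +0.1 kcal/mol; four in five stay between -1.6 kcal/mol and +3.1 kcal/mol; for any such step of a class not counted here the rule by the count of molecules lets the electronic reaction energy stand as the estimate; margin 3.0 kcal/mol. Among 91 counted steps of this class the median correction is -1.8 kcal/mol; -2.5 kcal/mol to -1.0 kcal/mol holds four in five; the step told here stands inside that range. The reaction energy in free energy of a further step of this class is estimated as its electronic reaction energy less 1.8 kcal/mol, the margin being 0.8 kcal/mol (how far that range reaches from its median: at least four in five of the counted steps stay within that margin); it is the correction's spread that the margin measures: how accurate the reaction energy is at this level is another matter. On this step the rule by the count of molecules adds nothing: -15.0 kcal/mol against -16.5 kcal/mol computed, 1.5 kcal/mol apart, inside the count's margin of 3.0 kcal/mol. Worked with the class's median, -15.0 kcal/mol less 1.8 kcal/mol comes to -16.8 kcal/mol, which lies 0.3 kcal/mol from the computed -16.5 kcal/mol, inside the class's margin of 0.8 kcal/mol; here the class's rule comes nearer.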